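Question: in the step `C[C:6]1(C)[CH:3]=[CH:5][C:7](c2ccccc2)=[CH:9][S:2]1>>C[C:6](C)=[CH:3]/[CH:5]=[C:7](/c1ccccc1)[CH:9]=[S:2]`, which bonds are made and broken, and what reaction energy does the calculation give?

One bond has to be broken, S2-C6, and the three double bonds of the open chain are made from bonds already present, S2-C9, C6-C3 and C5-C7. As drawn, from left to right, this step is a six-electron ring opening of a 2H-thiopyran, in which the bond from sulfur to the saturated ring carbon breaks, to an open-chain thiocarbonyl compound with a cis middle double bond.

The reactant is a ring of six atoms that contains one sulfur. S2 is bonded to the saturated carbon C6 and to the alkene carbon C9. C3-C5 and C7-C9 are the two double bonds drawn in the ring, joined through C5-C7. C6 carries two methyl groups and C7 carries a phenyl group, while C3, C5 and C9 each carry one hydrogen.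

The product is an open chain with S2 and C6 as its two ends. S2-C9 rises to a double bond, which makes the sulfur end a thiocarbonyl group on a carbon bearing one hydrogen. C6-C3 rises to a double bond, and the two methyl groups stand on that alkene end. C5-C7 rises to a double bond, the middle one of the chain, with the phenyl group on C7. C3-C5 drops to a single bond, and C7-C9 drops to a single bond.

Both reaction energies are differences between the reactant and the product, each at its lowest located minimum, product side less reactant side; geometries, harmonic frequencies and energies are all computed at B3LYP-D3(BJ)/def2-SVP in the gas phase; throughout this class one molecule becomes another. For this step the calculation gives a reaction energy of 13.4 kcal/mol in electronic energy and of 12.4 kcal/mol with zero-point energy: its correction is -1.0 kcal/mol. Zero-point energy is what vibrations hold even at absolute zero; as many molecules leave as entered, and what changes is how stiff the vibrations are. Whatever the class, over 14,077 computed steps in which one molecule becomes another, the largest with 26 non-hydrogen atoms, the middle one of the corrections is 0.0 kcal/mol; four in five stay between -0.9 kcal/mol and +1.8 kcal/mol; where no class is known, nothing is added to the electronic reaction energy; keep a margin of 1.8 kcal/mol. In this one class 290 steps are counted: median correction -1.0 kcal/mol, four fifths of them between -1.2 kcal/mol and -0.8 kcal/mol; this step lies inside that range. On a further step of the class the estimate of the reaction energy with zero-point energy is its electronic reaction energy less 1.0 kcal/mol, give or take 0.2 kcal/mol, that range's farthest reach from its median; a margin here is on the correction alone, not on the reaction energy's own accuracy. Worked on this step, the rule by the count of molecules keeps 13.4 kcal/mol; computed: 12.4 kcal/mol; 1.0 kcal/mol apart, inside the count's margin of 1.8 kcal/mol. The class's rule on this step: 13.4 kcal/mol less 1.0 kcal/mol gives 12.4 kcal/mol, which is the computed value to the tenth; on this step the class's rule is the closer of the two.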